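Question: how does the allyl cyanate `C=C[C@@H](COC)OC#N` pass into the isocyanate `COC/C=C\CN=C=O`, in what sequence do its bonds change, and how high is the barrier?

Start from the drawn structures, `COC[C@H:7]([CH:5]=[CH2:9])[O:3][C:8]#[N:6]>>COC/[CH:7]=[CH:5]\[CH2:9][N:6]=[C:8]=[O:3]`. C7 is a carbon bearing three groups besides its hydrogen: a methoxymethyl group, the vinyl group made of C5 and C9, and the oxygen O3 of the cyanate. O3 is bonded to C8, and C8 carries a triple bond to N6. C9 is the unsubstituted methylene end of the alkene. In the product N6 is attached to C9, so N6-C9 forms. O3 is no longer attached to C7, so O3-C7 breaks. In the carbon chain C7-C5 rises to a double bond. Its neighbour C5-C9 drops to a single bond. In the cyanate group O3-C8 rises to a double bond, and N6-C8 drops from a triple to a double bond. In the transition state the reacting atoms form a ring of six atoms.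

From the structures one would expect a sigmatropic shift of the allyl fragment from the oxygen end of the cyanate to its nitrogen end. The forecaster pictured a single transition state with no intermediate, so the path should run in one stage. The forecaster reasoned that positive charge building on C7 would be stabilised by its alkyl substituent and by the nearby ether oxygen, which should ease the cleavage at O3; it was mistaken about the ether oxygen, which is separated from C7 by a saturated carbon and withdraws electron density inductively. It reasoned further that the rigid linear cyanate would have to bring N6 toward C9 while O3 would already be departing, so O3-C7 should change before N6-C9. The forecaster judged the isocyanate to be much the more stable partner, so the transition state should come early. Ready rearrangement near room temperature was assumed by the forecaster, and the barrier was guessed accordingly.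

Now follow the path. A word on conventions: unless something else is named, an energy here is an electronic energy at B3LYP-D3(BJ)/def2-SVP in the gas phase, and a barrier is counted from the minimum at the reactant end of the path; also, the bond orders are of Wiberg's kind, in the IAO basis. Look at the two ends of the allyl fragment near the start, where O3 still sits on C7 and N6 faces C9: 2% into the stretch of the path in which the bonds change, the electronic energy at B3LYP-D3(BJ)/def2-SVP in the gas phase stands at 6.8 kcal/mol above the minimum at the reactant end of the path; N6-C9 is 2.81 Å long (bond order 0.02), O3-C7 is 1.55 Å long (0.77). The next thing to ask is where the top lies, and the transition state comes at 36% of the stretch of the path in which the bonds change. The climb to that top comes out as a 14.9 kcal/mol barrier in electronic energy above the minimum at the reactant end of the path at B3LYP-D3(BJ)/def2-SVP in the gas phase. On the same geometries the calculation also yields a 19.4 kcal/mol barrier in electronic energy above the minimum at the reactant end of the path at ωB97M-V/def2-TZVP//B3LYP-D3(BJ)/def2-SVP in the gas phase. On the height, the blind forecast of 21.0 kcal/mol for the barrier in electronic energy above the minimum at the reactant end of the path at B3LYP-D3(BJ)/def2-SVP in the gas phase lies 6.1 kcal/mol over the calculated value. Regarding the place of the saddle point: the blind forecast that the transition state would be early holds: judged by how far the bond changes have come, the transition state is early.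

Which of the two bonds has come further there? At the transition state, N6-C9 is less advanced than O3-C7. The midpoints of the two changes can be located as well: O3-C7 reaches half of its change at 29% of the stretch of the path in which the bonds change, and N6-C9 reaches half of its change at 64% of that stretch. The sequence: the blind forecast that O3-C7 would change before N6-C9 along the path holds: along the path O3-C7 changes before N6-C9.

Beyond the top, look again at the same two contacts on the product side: 74% into the stretch of the path in which the bonds change, the electronic energy at B3LYP-D3(BJ)/def2-SVP in the gas phase stands at 1.5 kcal/mol above the minimum at the reactant end of the path; N6-C9 is 1.86 Å long (bond order 0.63), O3-C7 is 2.44 Å long (0.06). The blind forecast that the path would run in one stage holds: along the path the bonds change in one stage.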